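The question: what is the barrier of the step `CO[c:3]1[cH:7][cH:9]o[cH:1]1.FC(F)C[CH:5]=[O:2]>>CO[C:3]1=[CH:7][C@H:9]2O[C@@H:1]1[C@@H:5](CC(F)F)[O:2]2`, and how does its value vary with the kind of energy and the level of theory?

In `CO[c:3]1[cH:7][cH:9]o[cH:1]1` a methoxy group sits on C3, next to C1, and the ring oxygen stands between C1 and C9. In `[O:2]=[CH:5]CC(F)F` the aldehyde carbon C5, double-bonded to O2, carries a difluoroethyl chain. C1-C5 and C9-O2 form. C3-C7 rises to a double bond, and C1-C3, C7-C9 and C5-O2 each drop to a single bond. The reacting atoms form a ring of six atoms at the endo transition state. The step drawn here, read from left to right, is a hetero-Diels-Alder reaction of a diene with a heterodienophile.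

The forecaster reasoned that the furan ring must give up its special stabilization. It reasoned that a carbonyl pi bond is stronger and less willing to react than an alkene pi bond. The forecaster judged that with no Lewis acid present the step would pay for both losses. The methoxy group on C3 should push density onto C1, and the difluoromethyl group should make C5 more electrophilic, which should moderate that cost in part. For the overall energy, the forecaster argued that two new sigma bonds would be gained. It argued that the carbonyl pi bond and the furan stabilization would be lost against them. The forecaster expected the enol ether and acetal linkages to recover some stabilization, and it expected the step to end below the reactants.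

To fix the convention, unless the sentence names something else, read every energy as electronic energy at ωB97M-V/def2-TZVP on geometries from B3LYP-D3(BJ)/def2-SVP in the gas phase and every barrier as measured from the separated molecules. The calculation finds a 16.9 kcal/mol barrier at ωB97M-V/def2-TZVP//B3LYP-D3(BJ)/def2-SVP in the gas phase, in electronic energy, above the separated molecules. The blind forecast of 25.0 kcal/mol for the barrier in electronic energy above the separated molecules at ωB97M-V/def2-TZVP//B3LYP-D3(BJ)/def2-SVP in the gas phase proved 8.1 kcal/mol too high.

Which other barriers does the same saddle point carry? Zero-point energy is the vibrational energy that a molecule keeps even in its lowest state. With that term included, the climb comes to an 18.9 kcal/mol barrier at ωB97M-V/def2-TZVP//B3LYP-D3(BJ)/def2-SVP in the gas phase, in electronic energy with zero-point energy, above the separated molecules. Enthalpy comes next, with an 18.1 kcal/mol barrier at ωB97M-V/def2-TZVP//B3LYP-D3(BJ)/def2-SVP in the gas phase, in enthalpy, above the separated molecules. The step to free energy brings a 32.2 kcal/mol barrier at ωB97M-V/def2-TZVP//B3LYP-D3(BJ)/def2-SVP in the gas phase, in free energy (harmonic, 1 atm), above the separated molecules. The treatment of the low modes then yields a 32.9 kcal/mol barrier at ωB97M-V/def2-TZVP//B3LYP-D3(BJ)/def2-SVP in the gas phase, in free energy (low modes after Grimme, 1 atm), above the separated molecules. A change of standard state gives a 30.3 kcal/mol barrier at ωB97M-V/def2-TZVP//B3LYP-D3(BJ)/def2-SVP in the gas phase, in free energy (harmonic, 1 M), above the separated molecules. Its counterpart for the low modes is a 31.0 kcal/mol barrier at ωB97M-V/def2-TZVP//B3LYP-D3(BJ)/def2-SVP in the gas phase, in free energy (low modes after Grimme, 1 M), above the separated molecules.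

The structures can also stay fixed while the method changes. On the geometries optimised at B3LYP-D3(BJ)/def2-SVP, the saddle point's and those of the minima on both sides, the barrier in electronic energy above the separated molecules in the gas phase comes to 15.4 kcal/mol at B3LYP-D3(BJ)/def2-SVP, 18.2 kcal/mol at B3LYP-D3(BJ)/def2-TZVP, 15.3 kcal/mol at M06-2X/6-31G(d), 16.6 kcal/mol at ωB97X-D/def2-SVP and 16.9 kcal/mol at ωB97M-V/def2-TZVP. Taking the shifts one at a time, with B3LYP-D3(BJ)/def2-SVP as the reference, B3LYP-D3(BJ)/def2-TZVP//B3LYP-D3(BJ)/def2-SVP gives a barrier, counted from the separated molecules, that is 2.8 kcal/mol higher, in electronic energy in the gas phase. Next, with B3LYP-D3(BJ)/def2-SVP as the reference, ωB97X-D/def2-SVP//B3LYP-D3(BJ)/def2-SVP gives a barrier, counted from the separated molecules, that is 1.2 kcal/mol higher, in electronic energy in the gas phase. The remaining comparison is this one: with B3LYP-D3(BJ)/def2-SVP as the reference, M06-2X/6-31G(d)//B3LYP-D3(BJ)/def2-SVP moves the barrier, counted from the separated molecules, by no more than 0.1 kcal/mol, in electronic energy in the gas phase: the two values count as about the same.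

The path ends with a reaction energy of -4.2 kcal/mol at ωB97M-V/def2-TZVP//B3LYP-D3(BJ)/def2-SVP in the gas phase, in electronic energy, between the minima at the two ends of the path. The same path also has a reaction energy of 2.5 kcal/mol at B3LYP-D3(BJ)/def2-SVP in the gas phase, in electronic energy, between the minima at the two ends of the path. The separated partners show a reaction energy of -6.9 kcal/mol at ωB97M-V/def2-TZVP//B3LYP-D3(BJ)/def2-SVP in the gas phase, in electronic energy, between the separate, relaxed molecules of the two sides. The blind forecast of -6.0 kcal/mol for the reaction energy in electronic energy between the separate, relaxed molecules of the two sides at ωB97M-V/def2-TZVP//B3LYP-D3(BJ)/def2-SVP in the gas phase proved 0.9 kcal/mol too high, which counts as a hit.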